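`C[Si](C)(C)[N:1]=[N+:5]=[N-:4].COC(=O)OC[C:9]#[CH:7]`

The azide `C[Si](C)(C)[N:1]=[N+:5]=[N-:4]` carries a trimethylsilyl group on N1, and the alkyne partner carries a methylene on its internal carbon C9 and a hydrogen on its terminal carbon C7. The reaction as drawn for the methoxycarbonyloxy member is `C[Si](C)(C)[N:1]=[N+:5]=[N-:4].COC(=O)OC[C:9]#[CH:7]>>COC(=O)OC[c:9]1[n:1]([Si](C)(C)C)[n:5][n:4][cH:7]1`. N1-C9 and N4-C7 form, and N1, N5, N4, C7 and C9 end up in one ring. The one change lies further out along the chain on C9. In `COC(=O)OC[C:9]#[CH:7]`, the methoxycarbonyloxy member, the methylene on C9 bears the oxygen of a carbonate group. In `COCC[C:9]#[CH:7]`, the methoxymethyl member, a second methylene stands between that methylene and an ether oxygen. In both members the varied group sits further off, beyond the atom next to C9.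

The forecaster reasoned that the dipole was identical in the pair and that any difference would have to come from the chain on C9. It reasoned that the carbonate oxygen would pull electron density through one carbon onto the triple bond and lower the alkyne orbitals. The forecaster assumed that the azide would donate into the alkyne acceptor orbital, and it expected a lowered acceptor orbital to tighten that interaction. It expected a much weaker pull from the ether oxygen two carbons away from C9. The forecaster concluded that the methoxycarbonyloxy member would have the lower barrier, and it guessed a figure for the gap.

The level is ωB97M-V/def2-TZVP//B3LYP-D3(BJ)/def2-SVP in the gas phase, the energies are given in electronic energy and a barrier is counted from the separated molecules, unless something else is named. The blind forecast that the methoxycarbonyloxy member would have the lower barrier holds: the barrier in electronic energy above the separated molecules at ωB97M-V/def2-TZVP//B3LYP-D3(BJ)/def2-SVP in the gas phase for the methoxycarbonyloxy member, 18.7 kcal/mol, is lower than that for the methoxymethyl member, 23.2 kcal/mol. As for the size of the effect, the barrier in electronic energy above the separated molecules at ωB97M-V/def2-TZVP//B3LYP-D3(BJ)/def2-SVP in the gas phase of the methoxycarbonyloxy member lies 4.5 kcal/mol below that of the methoxymethyl member. The blind forecast of 1.2 kcal/mol for the gap by which the methoxycarbonyloxy member would lie below the other, both barriers taken in electronic energy above the separated molecules at ωB97M-V/def2-TZVP//B3LYP-D3(BJ)/def2-SVP in the gas phase, came out 3.3 kcal/mol too small.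

The transition states come next. Bond orders are Wiberg bond orders in the IAO basis, at B3LYP-D3(BJ)/def2-SVP. The chain stands on C9. The bonds to ask about are N1-C9 and then N4-C7. At the transition state of the methoxycarbonyloxy member, N4-C7 and N1-C9 are about equally far along, and N4-C7 and N1-C9 are about equally far along at the transition state of the methoxymethyl member. Across the pair, the two members are about the same in the mean share of their change in bond order that the two forming bonds have made, the share of its change in bond order that N1-C9 has made, the share of its change in bond order that N4-C7 has made and the synchronicity, all at the transition state. The transition state is early in both members. At the end of the step, the reaction energy in electronic energy between the separate, relaxed molecules of the two sides at ωB97M-V/def2-TZVP//B3LYP-D3(BJ)/def2-SVP in the gas phase for the methoxymethyl member, -67.9 kcal/mol, is higher than that for the methoxycarbonyloxy member, -70.4 kcal/mol. Finally, the barrier in electronic energy above the separated molecules at B3LYP-D3(BJ)/def2-SVP in the gas phase for the methoxycarbonyloxy member, 11.3 kcal/mol, is lower than that for the methoxymethyl member, 16.4 kcal/mol.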